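Two bonds have to be made in `Brc1ccc([C:3]#[N+:5][CH2-:9])cc1.C[C:4](C(F)(F)F)=[O:8]>>C[C@@:4]1(C(F)(F)F)[C:3](c2ccc(Br)cc2)=[N:5][CH2:9][O:8]1`: C3-C4 and C9-O8. C3 is the carbon that carries the aryl group in `[CH2-:9][N+:5]#[C:3]c1ccc(Br)cc1`. C4 is the carbonyl carbon of the ketone `C[C:4](=[O:8])C(F)(F)F`, with a methyl and a trifluoromethyl group on it. C9 is the methylene end, drawn with the negative charge, and it sits on N5, drawn with the positive charge. O8 is the carbonyl oxygen. No bond is lost outright as drawn; C4-O8 drops to a single bond, and C3-N5 drops from a triple to a double bond. The product, `C[C@]1(C(F)(F)F)OCN=C1c1ccc(Br)cc1`, is a five-membered ring with one oxygen and one nitrogen in it, and the aryl group hangs on the ring carbon that is double-bonded to nitrogen.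

All four members share this chemistry. The ketone stays the same throughout, and only the group on C3 varies. The 4-bromophenyl member is the one drawn above, with bromine para to the ring carbon bonded to C3. `[CH2-:9][N+:5]#[C:3]c1c(F)c(F)c(F)c(F)c1F` carries the pentafluorophenyl group, with fluorine on every free ring position, including the two next to the carbon bonded to C3. `[CH2-][N+]#Cc1cccc(OC)c1` carries the 3-methoxyphenyl group, with its methoxy group meta to that carbon. `[CH2-][N+]#Cc1ccc(C(F)(F)F)cc1` carries the 4-(trifluoromethyl)phenyl group, with the trifluoromethyl group para to that carbon, in the place bromine takes in the 4-bromophenyl member. As drawn, that makes three kinds: the two para-substituted members, the meta-substituted 3-methoxyphenyl member, and the pentafluorophenyl member with substituents right next to the point of attachment. In each of them the change sits out on the aryl ring, and none of the reacting atoms is touched.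

What does a change on the aryl ring do to the climb from the complex to the transition state? To put figures on that, energies are given in electronic energy at ωB97M-V/def2-TZVP//B3LYP-D3(BJ)/def2-SVP in the gas phase and a barrier is counted from the complex of the two partners, unless something else is named. The four members then line up, in rising order of the barrier in electronic energy above the complex of the two partners at ωB97M-V/def2-TZVP//B3LYP-D3(BJ)/def2-SVP in the gas phase: the 3-methoxyphenyl member, 1.6 kcal/mol, and the 4-bromophenyl member, 2.1 kcal/mol, and the 4-(trifluoromethyl)phenyl member, 2.3 kcal/mol, about the same; the pentafluorophenyl member, 3.7 kcal/mol. In one figure, the calculation has a range of 2.1 kcal/mol between the lowest and the highest value of the barrier in electronic energy above the complex of the two partners at ωB97M-V/def2-TZVP//B3LYP-D3(BJ)/def2-SVP in the gas phase in the series. Next to it stands a range of 2.2 kcal/mol between the lowest and the highest value of the barrier in electronic energy above the complex of the two partners at B3LYP-D3(BJ)/def2-SVP in the gas phase in the series.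

Now the far end of the path: what does closing the ring come to, member by member? Ring closure comes with a reaction energy of -57.0 kcal/mol in electronic energy between the minima at the two ends of the path at ωB97M-V/def2-TZVP//B3LYP-D3(BJ)/def2-SVP in the gas phase for the 4-bromophenyl member. Alongside it stands a reaction energy of -55.6 kcal/mol in electronic energy between the minima at the two ends of the path at ωB97M-V/def2-TZVP//B3LYP-D3(BJ)/def2-SVP in the gas phase for the pentafluorophenyl member. Then there is a reaction energy of -56.5 kcal/mol in electronic energy between the minima at the two ends of the path at ωB97M-V/def2-TZVP//B3LYP-D3(BJ)/def2-SVP in the gas phase for the 3-methoxyphenyl member. The remaining figure is a reaction energy of -57.1 kcal/mol in electronic energy between the minima at the two ends of the path at ωB97M-V/def2-TZVP//B3LYP-D3(BJ)/def2-SVP in the gas phase for the 4-(trifluoromethyl)phenyl member.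

To look inside the transition state, a word on terms: by bond order is meant the Wiberg bond order in the IAO basis, by charge the IAO charge, at B3LYP-D3(BJ)/def2-SVP. How far have the two new bonds come at the top of the climb? For a start, the transition state is early in all four members. Member by member, the two forming bonds have made 22% of their change in bond order on average at the transition state of the 4-bromophenyl member, while the two forming bonds have made 26% of their change in bond order on average at the transition state of the pentafluorophenyl member. For the other two aryl groups, the two forming bonds have made 21% of their change in bond order on average at the transition state of the 3-methoxyphenyl member, and the two forming bonds have made 23% of their change in bond order on average at the transition state of the 4-(trifluoromethyl)phenyl member.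

Is one of the new bonds out in front? In the calculation, at the transition state of the pentafluorophenyl member, C3-C4 is further along than C9-O8, and at the transition state of the 4-(trifluoromethyl)phenyl member, C3-C4 is further along than C9-O8.

How evenly do the two bonds change? The optimised structures carry a synchronicity of 0.66 at the transition state of the 4-bromophenyl member and a synchronicity of 0.70 at the transition state of the pentafluorophenyl member. Beside these stand a synchronicity of 0.65 at the transition state of the 3-methoxyphenyl member and a synchronicity of 0.66 at the transition state of the 4-(trifluoromethyl)phenyl member.

What is the distance across C3-C4 at that point? The computed geometries have C3-C4 measuring 2.18 Å at the transition state of the 4-bromophenyl member and C3-C4 measuring 2.15 Å at the transition state of the pentafluorophenyl member. With the other two aryl groups there stand C3-C4 measuring 2.17 Å at the transition state of the 3-methoxyphenyl member and C3-C4 measuring 2.18 Å at the transition state of the 4-(trifluoromethyl)phenyl member.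

And the charge on C9, the methylene end? The calculation places -0.11 e on C9 at the transition state of the 4-bromophenyl member and -0.09 e on C9 at the transition state of the pentafluorophenyl member. It also places -0.12 e on C9 at the transition state of the 3-methoxyphenyl member and -0.11 e on C9 at the transition state of the 4-(trifluoromethyl)phenyl member.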